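`CC[C:8]1=[CH:2][CH2:1][C:3](=[O:5])[C@@H:9]1C`

A forecaster would look first at the five-membered ring and at the carbonyl carbon C3 inside it. The step is drawn as `CC[C:8]1=[CH:2][CH2:1][C:3](=[O:5])[C@@H:9]1C>>CC/[C:8]([CH:2]=[CH2:1])=[CH:9]\C.[C-:3]#[O+:5]`. As drawn, from left to right, this step is a cheletropic loss of carbon monoxide from a cyclic ketone to a diene. The ring holds five atoms: C8, C2, C1, C3 and C9. C3 carries O5 and is joined to C1, a methylene carbon, and to C9, which bears a methyl group and one hydrogen. C8 bears an ethyl group and is doubly bonded to C2, which carries one hydrogen. On the right side stand two molecules: a diene with the ethyl group on C8 and the methyl group on C9, and carbon monoxide, made of C3 and O5. Two bonds break, C1-C3 and C9-C3. C1-C2 rises to a double bond, C8-C9 rises to a double bond, C3-O5 rises to a triple bond, and C2-C8 drops to a single bond.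

The forecaster pictured the electrons of the two breaking bonds flowing into the ring to make the conjugated diene. The forecaster assumed that both bonds to C3 would stretch beyond a normal single bond and stop short of being severed. Substitution was thought to set the difference between them. The forecaster argued that breaking C9-C3 should build a more substituted and better stabilised centre beside the ethyl-bearing C8. It reasoned that C1-C3 should trail, since C1 would offer only an unsubstituted methylene end. The forecaster expected C9-C3 to be clearly longer than C1-C3 at the transition state. The forecaster judged that opening the ring would release little energy. It thought that the conjugation of the new diene would repay the stretching of two bonds in modest measure. It assumed that the alkyl groups would do little to ease the climb. The forecaster expected the whole step to be mildly uphill; it concluded that the transition state should lie roughly midway along the path.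

The calculation locates a saddle point with a single imaginary frequency of 491i cm-1. The path has a single stage. How far have the two bonds to C3 stretched there? On the methylene side the path runs from a C1-C3 distance of 1.53 Å at the reactant end of the path to a C1-C3 distance of 2.12 Å at the transition state. The forecast of 2.05 Å for C1-C3 was 0.07 Å too short, which counts as a hit. On the side of the methyl-bearing carbon the path runs from a C9-C3 distance of 1.54 Å at the reactant end of the path to a C9-C3 distance of 2.11 Å at the transition state. The forecast of 2.30 Å for C9-C3 was 0.19 Å too long. C1-C3 at the transition state, 2.12 Å, and C9-C3, 2.11 Å, are about the same. Turning to the motion across the saddle, of the stretching of the two breaking bonds in the imaginary mode, C1-C3 makes up 56%.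

Distances alone leave open how much of each bond has gone. For that measure, charges are IAO charges and bond orders are Wiberg bond orders in the IAO basis, at B3LYP-D3(BJ)/def2-SVP. The optimised structure has a C1-C3 bond order of 0.41 at the transition state and a C9-C3 bond order of 0.41. C1-C3 has made 58% of its change in bond order, and C9-C3 has made 57% of its change in bond order. The two breaking bonds have made 58% of their change in bond order on average. Concerning the place of this structure on the path, the blind forecast that the transition state would be central holds: this is a central transition state. At the transition state, C1-C3 and C9-C3 are about equally far along, with a synchronicity of 1.00 at the transition state. Along the path C1-C3 and C9-C3 change together.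

What of the bonds of the carbon skeleton? The structure carries a C1-C2 bond order of 1.42 at the transition state, a C8-C9 bond order of 1.36 and a C2-C8 bond order of 1.40. For the carbon-oxygen bond the calculation has a C3-O5 bond order of 2.23. Does the carbonyl carbon change in charge as it leaves? The path takes C3 from 0.39 e on C3 at the reactant end of the path to 0.20 e on C3 at the transition state. Its two former neighbours go from -0.30 e on C1 at the reactant end of the path to -0.28 e on C1 at the transition state for C1, and from -0.15 e on C9 at the reactant end of the path to -0.11 e on C9 at the transition state for C9.

The energy of the step comes next. Energies are given in electronic energy at ωB97M-V/def2-TZVP//B3LYP-D3(BJ)/def2-SVP in the gas phase, unless something else is named, and a barrier is counted from the reactant at its lowest located minimum. Between the two sides the calculation finds a reaction energy of 25.8 kcal/mol in electronic energy between the separate, relaxed molecules of the two sides at ωB97M-V/def2-TZVP//B3LYP-D3(BJ)/def2-SVP in the gas phase. Which way does a continuum medium push the climb? Going from the gas phase to the SMD (solvation model based on density) continuum model of toluene at B3LYP-D3(BJ)/def2-SVP, in electronic energy, raises the barrier, counted from the reactant at its lowest located minimum, by 2.6 kcal/mol. Going from the gas phase to a conductor-like polarizable continuum model of acetonitrile at B3LYP-D3(BJ)/def2-SVP, in electronic energy, raises the barrier, counted from the reactant at its lowest located minimum, by 1.9 kcal/mol. Going from the gas phase to the SMD (solvation model based on density) continuum model of acetonitrile at B3LYP-D3(BJ)/def2-SVP, in electronic energy, raises the barrier, counted from the reactant at its lowest located minimum, by 3.2 kcal/mol. How high is the climb itself? As for its height, with the saddle point and the minima on both sides kept as optimised at B3LYP-D3(BJ)/def2-SVP, the barrier in electronic energy above the reactant at its lowest located minimum in the gas phase comes to 53.3 kcal/mol at B3LYP-D3(BJ)/def2-SVP, 51.2 kcal/mol at B3LYP-D3(BJ)/6-31G(d), 55.1 kcal/mol at M06-2X/6-31G(d), 58.0 kcal/mol at ωB97X-D/def2-TZVP and 56.2 kcal/mol at ωB97M-V/def2-TZVP. The blind forecast of 47.0 kcal/mol for the barrier in electronic energy above the reactant at its lowest located minimum at ωB97M-V/def2-TZVP//B3LYP-D3(BJ)/def2-SVP in the gas phase was 9.2 kcal/mol too low.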